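Look at the two structures with nothing else to go on. The forecaster thought at once of a cycloaddition in which a four-carbon unit adds across a double bond. Let me fix the names, so that you can follow the labels: partner A is `[CH2:6]=[CH:8][C:9](=[CH2:1])F`, which bears C1, C6, C8 and C9, and partner B is `[CH2:4]=[CH:3]C(N)=O`, which bears C3 and C4. From the drawing alone you can read what must happen. C6-C3 forms and C1-C4 forms, and a six-membered ring with one double bond comes out, bearing the fluorine on one side and the amide group on the other. C6-C8 drops to a single bond, and C9-C1 drops to a single bond. C3-C4 drops to a single bond. C8-C9 rises to a double bond.

How did the reasoning go from there? The forecaster reasoned that the amide group draws electron density out of the double bond of partner B. It reasoned that the lone pairs of the fluorine give more to partner A than the fluorine takes away. The forecaster judged that C1 and C4 carry the larger orbital coefficients of their partners. The forecaster expected the two new bonds to be unequally advanced at the transition state. The bond to C4 should be the shorter one, because the forecaster thought C4 the more reactive end of partner B. The bond to C3 should be the longer one, since that carbon would have to rehybridize while bearing the amide group. What about the position of the transition state on the way to the product? The forecaster argued that both new bonds would still be long and that the termini would be only slightly pyramidal. The forecaster concluded from this that the transition state would be central. For the barrier, the forecaster pictured an activated but not strongly activated double bond in partner B. It thought that the fluorine would change the reactivity of partner A only mildly, and it guessed a barrier on that footing.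

Now to the calculation, and geometry comes before energy. The optimised saddle point is an exo structure, with the amide carbonyl group s-cis to the C3-C4 double bond, in which the reacting atoms form a ring of six atoms, and it has a single imaginary frequency of 464i cm-1. Which distance do you want to see at once? Take the bond to the carbon that bears the amide group: the saddle point shows C6-C3 measuring 2.45 Å at the transition state. The forecast of 2.40 Å for C6-C3 is 0.05 Å shorter than the calculated value and counts as a hit. The other new bond appears as C1-C4 measuring 2.10 Å. On that distance, the forecast of 2.13 Å for C1-C4 is 0.03 Å longer than the calculated value and counts as a hit.

How far have the bonds come by then? You need a convention here: bond orders are Wiberg bond orders in the IAO basis, at B3LYP-D3(BJ)/def2-SVP. By that count, C6-C3 stands at 27% of its change in bond order at the transition state, and C1-C4 stands at 43% of its change in bond order. Put both into one figure: on average the two forming bonds stand at 35% of their change in bond order. As to where the saddle point lies, the blind forecast that the transition state would be central does not hold: this is an early transition state.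

Only the height is left. A word on bookkeeping: what follows is electronic energy with zero-point energy at ωB97M-V/def2-TZVP on geometries from B3LYP-D3(BJ)/def2-SVP in the gas phase wherever nothing else is named, with each barrier counted from the separated molecules. What does it take to bring the two molecules into shape? The calculation finds 18.2 kcal/mol of electronic energy to distort partner A into its transition-state shape at B3LYP-D3(BJ)/def2-SVP in the gas phase. For the other molecule it is 9.7 kcal/mol of electronic energy to distort partner B into its transition-state shape at B3LYP-D3(BJ)/def2-SVP in the gas phase. Against these stands an electronic interaction energy of -16.6 kcal/mol between the two distorted partners at the transition state at B3LYP-D3(BJ)/def2-SVP in the gas phase. On the same geometry you get a barrier in electronic energy above the separated molecules at B3LYP-D3(BJ)/def2-SVP in the gas phase that comes to 11.2 kcal/mol. The climb to carry away from this case is a barrier in electronic energy with zero-point energy above the separated molecules at ωB97M-V/def2-TZVP//B3LYP-D3(BJ)/def2-SVP in the gas phase that comes to 19.5 kcal/mol. The blind forecast of 20.5 kcal/mol for the barrier in electronic energy with zero-point energy above the separated molecules at ωB97M-V/def2-TZVP//B3LYP-D3(BJ)/def2-SVP in the gas phase lies 1.0 kcal/mol over the calculated value and counts as a hit.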